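Look at the acid `C/C(CC(=O)O)=N/N` and at what it is asked to become, `C[C@@]1(N(N)O)CC1=O`. The forecaster thought at once that nothing in this change should come cheaply. With labels the step reads `C/[C:5](C[C:7](=O)[OH:3])=[N:6]/N>>C[C@@:5]1([N:6](N)[OH:3])C[C:7]1=O`. You can read the bookkeeping off the drawing. C7-C5 forms and closes a ring of three carbon atoms. O3-N6 forms, and C7-O3 breaks. C5-N6 drops to a single bond. The reacting atoms C7, C5, N6 and O3 make up a ring of four atoms.

How did the reasoning go from there? The forecaster argued that giving up the carbon-oxygen bond of the acid would be costly. It reasoned that the new nitrogen-oxygen bond would be weak and would repay only part of that cost. The forecaster judged that the small ketone ring would be an uncomfortable product, so the step should run strongly against the energy. The forecaster concluded that the transition state should therefore look like the product. It pictured C7-C5 as already fairly close to a stretched single bond, and it pictured C7-O3 as well extended. The forecaster held that closing the small ring while the oxygen migrates across the same framework should force a tight arrangement, and that the barrier should be very high for that reason.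

Now to the calculation, geometry before energy. At the saddle point it gives C7-C5 at 1.53 Å and O3-N6 at 1.96 Å and C7-O3 at 1.83 Å at the transition state. For reference, the ends of the path show C7-C5 measuring 1.48 Å at the product end of the path and C7-O3 measuring 1.36 Å at the reactant end of the path. How far have the bonds changed? A word on terms: by bond order is meant the Wiberg bond order in the IAO basis, by charge the IAO charge, at B3LYP-D3(BJ)/def2-SVP. On that measure C7-C5 has made 86% of its change in bond order at the transition state, while C7-O3 has made 60% of its change in bond order. For the nitrogen-oxygen contact, O3-N6 has made 46% of its change in bond order. As for the sequence, along the path O3-N6 lags behind C7-C5, and the path runs in one stage.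

How high is the climb? A convention comes in here: energies are given in electronic energy at M06-2X/def2-TZVP//B3LYP-D3(BJ)/def2-SVP in the gas phase, unless something else is named, and a barrier is counted from the minimum at the reactant end of the path. The calculation gives a barrier of 111.9 kcal/mol in electronic energy above the minimum at the reactant end of the path at M06-2X/def2-TZVP//B3LYP-D3(BJ)/def2-SVP in the gas phase. Across the whole step it gives a reaction energy of 81.5 kcal/mol in electronic energy between the minima at the two ends of the path at M06-2X/def2-TZVP//B3LYP-D3(BJ)/def2-SVP in the gas phase.

Now go through the guesses with me, item by item. On the position of the saddle point along the path: the blind forecast that the transition state would be late holds: the saddle point is late. On the ring-closing bond: the blind forecast of 1.95 Å for C7-C5 at the transition state came out 0.42 Å too long. On the bond to the departing oxygen: the forecast of 1.85 Å for C7-O3 came out 0.02 Å too long, which counts as a hit. On the energy: the blind forecast of 68.0 kcal/mol for the barrier in electronic energy above the minimum at the reactant end of the path at M06-2X/def2-TZVP//B3LYP-D3(BJ)/def2-SVP in the gas phase came out 43.9 kcal/mol too low.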